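The nitrone `[CH2:5]=[N+:4]([O-:8])C1CC1` carries a cyclopropyl group on N4, and its two reacting ends are O8 and C5, a bare methylene. The alkene `C[C:3](C)=[CH:7]C(=O)C(F)(F)F` has two methyl groups on C3, while C7 bears one hydrogen and the trifluoroacetyl group. In the second member the alkene is `C[C:3](C)=[CH:7]C(F)(F)F`, with a trifluoromethyl group in that same place on C7 and everything else unchanged. As drawn, the first reaction is `C1CC1[N+:4](=[CH2:5])[O-:8].C[C:3](C)=[CH:7]C(=O)C(F)(F)F>>C[C:3]1(C)[CH2:5][N:4](C2CC2)[O:8][C@@H:7]1C(=O)C(F)(F)F`. In both members C5-C3 forms and O8-C7 forms, and a five-membered ring closes. So the one change stands directly on an atom that gains a bond, and C3, the other alkene carbon, is one bond away from it.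

The forecaster pictured the nitrone as the partner that gives electrons and the alkene as the partner that takes them. The forecaster reasoned that the carbonyl of the trifluoroacetyl group would be conjugated with the double bond and would pull the empty orbital of the alkene down sharply. The forecaster expected the trifluoromethyl group to work only by the inductive pull of its fluorines through one saturated carbon, and it thought that this lowering would be much weaker. It concluded that the trifluoroacetyl alkene would react through the lower barrier, and it guessed a size for the gap between the two members.

Unless the sentence names something else, read every energy as electronic energy at ωB97M-V/def2-TZVP on geometries from B3LYP-D3(BJ)/def2-SVP in the gas phase and every barrier as measured from the separated molecules. Each member's transition state is the endo one; the exo paths are not compared here. The blind forecast that the trifluoroacetyl member would have the lower barrier holds: the barrier in electronic energy above the separated molecules at ωB97M-V/def2-TZVP//B3LYP-D3(BJ)/def2-SVP in the gas phase for the trifluoromethyl member, 18.8 kcal/mol, is higher than that for the trifluoroacetyl member, 11.0 kcal/mol. On the gap, the blind forecast of 5.0 kcal/mol for the gap by which the trifluoroacetyl member would lie below the other, both barriers taken in electronic energy above the separated molecules at ωB97M-V/def2-TZVP//B3LYP-D3(BJ)/def2-SVP in the gas phase, came out 2.8 kcal/mol too small. Stated from one member to the other, the barrier in electronic energy above the separated molecules at ωB97M-V/def2-TZVP//B3LYP-D3(BJ)/def2-SVP in the gas phase of the trifluoroacetyl member lies 7.8 kcal/mol below that of the trifluoromethyl member. Beside that stands a second pair of barriers: the barrier in electronic energy above the separated molecules at B3LYP-D3(BJ)/def2-SVP in the gas phase for the trifluoromethyl member, 12.5 kcal/mol, is higher than that for the trifluoroacetyl member, 3.2 kcal/mol.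

Now to the transition state of each member, one bond at a time. Charges are IAO charges and bond orders are Wiberg bond orders in the IAO basis, at B3LYP-D3(BJ)/def2-SVP. The changed group stands on C7. The bond to ask about next is O8-C7. The share of its change in bond order that O8-C7 has made at the transition state of the trifluoroacetyl member, 20%, is smaller than that at the transition state of the trifluoromethyl member, 36%. Then comes the other forming bond: the share of its change in bond order that C5-C3 has made at the transition state of the trifluoroacetyl member, 55%, is larger than that at the transition state of the trifluoromethyl member, 46%. At the transition state of the trifluoroacetyl member, O8-C7 is less advanced than C5-C3. Along the path, the transition state of the trifluoroacetyl member is early, and the transition state of the trifluoromethyl member is central.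

Now the charges on the two alkene carbons, C7 and then C3. The charge on C7 at the transition state of the trifluoromethyl member, -0.15 e, is more positive than that at the transition state of the trifluoroacetyl member, -0.19 e, and the charge on C3 at the transition state of the trifluoromethyl member, 0.01 e, is more negative than that at the transition state of the trifluoroacetyl member, 0.07 e. On the nitrone side, the two members are about the same in the charge on C5 and the charge on O8, all at the transition state. At the far end of the step, the reaction energy in electronic energy between the separate, relaxed molecules of the two sides at ωB97M-V/def2-TZVP//B3LYP-D3(BJ)/def2-SVP in the gas phase for the trifluoromethyl member, -33.1 kcal/mol, is lower than that for the trifluoroacetyl member, -28.8 kcal/mol.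

Does the progress of O8-C7 at the transition state go along with the barrier here?

In this pair the lower barrier in electronic energy above the separated molecules at ωB97M-V/def2-TZVP//B3LYP-D3(BJ)/def2-SVP in the gas phase goes with the smaller share of its change in bond order that O8-C7 has made at the transition state.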